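Here is `Clc1ccc[c:5](c1Cl)[NH:2][C:6](=[O:1])[c:4]1c2ccccn2n[cH:3]1`, molecule A. Start at the chlorine-bearing benzene ring and walk to C5, where the ring is bonded to N2. N2 holds H2 and is bonded to the carbonyl carbon C6, which carries O1 and, through C4, a fused pyrazolopyridine.

Now look at `O(c1c2c(ccc1)cncc2)Cc1c([c:13]([cH:9]cc1Cl)[NH:8][C:12]([CH3:14])=[O:10])Cl`, molecule B. Start this time at the isoquinoline, pass its ether oxygen and the methylene link, enter the chlorine-bearing benzene ring, and arrive through C13 at N8. N8 holds H8 and is bonded to C12, which carries O10 and the methyl carbon C14.

What moves in these drawings? In each the step is a turn around the bond from carbon to nitrogen of an N-aryl amide. You see the same set at each nitrogen: a hydrogen, an aryl carbon with a chlorine-bearing neighbour, and a carbonyl carbon. The difference at the moving part is the carbonyl carbon's other partner, the aromatic carbon C4 in molecule A and the methyl carbon C14 in molecule B. The molecules differ in more than the groups next to the axis. Where do the figures come from? The neural network potential OrbMol v2 supplied both geometries and energies.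

Take molecule A first. C5 and H2 of molecule A trade places: C5 is on the side of O1 before the turn, H2 after the turn. The torsion O1-C6-N2-H2 of molecule A moves from about 155° through 48° in the transition structure to about 5°, and the dihedral angle O1-C6-N2-C5 of molecule A moves from about 0° through -80° in the transition state to about -165°. At the transition state C5 and H2 of molecule A straddle the carbonyl plane and lean toward O1. C6-N2 of molecule A is 1.39 Å before the turn, 1.46 Å in the transition structure and 1.38 Å after the turn. The angle sum at N2 of molecule A reads about 340° in the transition state, against 354° before the turn and 360° after the turn. Before the turn C6-C4 of molecule A is 1.47 Å, at the transition state 1.45 Å, after the turn 1.47 Å. Before the turn the tilt about C6-C4, counted from flat, of molecule A is about 20°, at the saddle point about 0°, after the turn about 30°. The group joined through N2-C5 of molecule A turns as well, and the group joined through C6-C4 of molecule A turns as well.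

What does this cost? Counting starts at the starting minimum, in gas-phase electronic energy. You pay a barrier of 10.0 kcal/mol for molecule A. One starting conformer of each molecule was followed. Counted from the start, the final form of molecule A is 1.0 kcal/mol higher, which leaves a barrier of 9.0 kcal/mol for the way back of molecule A. A single transition state was located for each molecule, and more may exist.

Turn now to molecule B. The side of O10 of molecule B is held by C13 before the turn and by H8 after the turn. The torsion O10-C12-N8-H8 of molecule B reads 69° in the transition state, against about 180° before the turn and about 10° after the turn. Before the turn the torsion angle O10-C12-N8-C13 of molecule B is about 0°, at the saddle point -66°, after the turn about 175°. At the saddle point both groups on N8 of molecule B lean toward O10, one on each face of the carbonyl plane. C12-N8 of molecule B is 1.38 Å before the turn, 1.45 Å at the transition state and 1.38 Å after the turn. The sum of the three bond angles at N8 of molecule B is 360° before the turn, about 345° at the transition state and 358° after the turn. C12-C14 of molecule B moves from 1.51 Å through 1.50 Å at the saddle to 1.51 Å. C12-O10 of molecule B reads 1.20 Å in the transition state, against 1.21 Å before the turn and 1.21 Å after the turn. Before the turn the departure from flat about N8-C13 of molecule B is about 0°, at the saddle point about 25°, after the turn about 55°. A turn about N8-C13 of molecule B comes with the motion.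

Here the climb takes a barrier of 15.9 kcal/mol for molecule B. Counted from the start, the final form of molecule B is 4.0 kcal/mol higher. 11.9 kcal/mol for the reverse step of molecule B completes the profile. The potential approximates ωB97M-V in def2-TZVPD.

How far apart are the two barriers? From molecule A to molecule B the barrier goes up by 5.9 kcal/mol.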